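`CC(C)(C=O)[C:3]#[CH:1].C[S:6][OH:9]>>CC(C)(C=O)/[CH:3]=[CH:1]/[S@@:6](C)=[O:9]`

`CC(C)(c1cccc(Cl)c1)[C:3]#[CH:1].C[S:6][OH:9]>>CC(C)(c1cccc(Cl)c1)/[CH:3]=[CH:1]/[S@:6](C)=[O:9]`

As drawn, from left to right, either reaction is a syn addition of a sulfenic acid to an alkyne over five centres, giving the vinyl sulfoxide.

The formyl member and the 3-chlorophenyl member differ at one place: the formyl member has a formyl group where the 3-chlorophenyl member has a benzene ring with chlorine meta to the point of attachment. In each alkyne, this group is bonded to a quaternary carbon that also holds two methyl groups and is bonded to C3. The changed group thus stands on the atom next to C3, and none of its atoms bears a label. C3 is the internal alkyne carbon, and C1 is the terminal carbon with its hydrogen. The partner in both reactions is methanesulfenic acid, in which S6 bears a methyl group and O9, and O9 bears H9. Two bonds form and one breaks: C3-H9 forms, C1-S6 forms, and O9-H9 breaks. C3-C1 is drawn as a triple bond in the alkyne and as a double bond in the product. O9 remains attached to S6, now drawn with a double bond. Each product is a vinyl sulfoxide in which S6 stands on C1 and the former H9 on C3, with S6 cis to the former H9 and trans to the quaternary carbon across the double bond. The formyl group and the chlorinated ring are drawn unchanged in their products.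

Both levels use one set of geometries, optimised at B3LYP-D3(BJ)/def2-SVP; the barriers are given in electronic energy, in the gas phase; the two barriers have the same kind of zero: the separated molecules; no lower barrier is named where the two lie within 1.0 kcal/mol. At B3LYP-D3(BJ)/def2-SVP one finds a barrier of 7.7 kcal/mol for the formyl member and of 8.5 kcal/mol for the 3-chlorophenyl member; the gap, 0.8 kcal/mol, is too close to call. At B3LYP-D3(BJ)/def2-TZVP, the formyl member has a barrier of 9.3 kcal/mol and the 3-chlorophenyl member one of 10.6 kcal/mol: the two lie 1.3 kcal/mol apart, and the formyl member has the lower barrier. The formyl member's barrier moves by +1.6 kcal/mol from B3LYP-D3(BJ)/def2-SVP to B3LYP-D3(BJ)/def2-TZVP, the 3-chlorophenyl member's by +2.1 kcal/mol; with its sign, as the 3-chlorophenyl member's barrier less the formyl member's, the gap reads +0.8 kcal/mol and then +1.3 kcal/mol: a move of 0.5 kcal/mol. Across 274 counted pairs of 197 reactions in this class, a single barrier moves by a median of 1.8 kcal/mol, the gap of a pair by a median of 0.4 kcal/mol, signs left aside; eight of ten gaps stay within 0.8 kcal/mol; taken over the 119 pairs whose gap is called at B3LYP-D3(BJ)/def2-SVP: the same order at B3LYP-D3(BJ)/def2-TZVP in 102, the other order in none, too close to call in 17; this pair is one of those counted. Should a further pair of this class come up, what the gap is at B3LYP-D3(BJ)/def2-SVP serves as the estimate at B3LYP-D3(BJ)/def2-TZVP, and eight of ten stay within 0.8 kcal/mol of that; a single barrier is another matter: its median move, 1.8 kcal/mol, is at least twice the gap's, 0.4 kcal/mol; how true either level is lies outside these numbers. Worked on this pair: a move of 0.5 kcal/mol, within the allowance of 0.8 kcal/mol; at B3LYP-D3(BJ)/def2-SVP the two are too close to call; at B3LYP-D3(BJ)/def2-TZVP the formyl member has the lower barrier.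

How often such an estimate holds was counted on some computed cases of the class; for further cases it may hold less often.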